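In `C[N:1]([CH2:7][CH:8]=[CH2:3])[C:2](C1CCC1)=[CH2:6]` the nitrogen N1 carries three carbon groups: a methyl group, the allyl chain that runs from C7 through C8 to the terminal C3, and the vinylic carbon C2. C2 in turn bears a cyclobutyl ring and a double bond to the terminal methylene C6. The product `C/[N:1]=[C:2](/C1CCC1)[CH2:6][CH2:3][CH:8]=[CH2:7]` keeps the methyl group on N1 and the cyclobutyl ring on C2.

Which bonds must change to get from one drawing to the other? C6-C3 forms and N1-C7 breaks. C2-N1 rises to a double bond while C6-C2 drops to a single bond. In the allyl part C7-C8 rises to a double bond and C8-C3 drops to a single bond. The reacting atoms N1, C2, C6, C3, C8 and C7 form a ring of six atoms at the transition state, and its shape is a chair.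

What would one expect from the structures alone? The forecaster reasoned that the lone pair on nitrogen could push toward C2 and so loosen the bond to the allyl carbon. It reasoned that this bond should therefore stretch before the new carbon-carbon bond gained strength. The forecaster judged the driving force to be large, so the transition state should come early on the path. The forecaster pictured a pericyclic shift with one saddle point and no intermediate, so the path should run in one stage. The barrier was expected to lie well below that of a simple ether analogue of this shift.

Two conventions are needed to follow the path. On energies, what follows is electronic energy at B3LYP-D3(BJ)/def2-SVP in the gas phase wherever nothing else is named, with each barrier counted from the minimum at the reactant end of the path. On bonds, bond orders are Wiberg bond orders in the IAO basis.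

How many stages does the path have? The blind forecast that the path would run in one stage holds: the path has a single stage.

What do the two sigma bonds of the ring look like at the top of the profile? In the calculation, at 48% of the stretch of the path in which the bonds change the electronic energy at B3LYP-D3(BJ)/def2-SVP in the gas phase is 34.5 kcal/mol above the minimum at the reactant end of the path, with C6-C3 at 2.23 Å (bond order 0.39), N1-C7 at 2.00 Å (0.47).

Where does that put the saddle point? On its position: the blind forecast that the transition state would be early does not hold: judged by how far the bond changes have come, the transition state is central.

Next, look at the same two bonds on the product side of the summit. There, at 74% of the stretch of the path in which the bonds change the electronic energy at B3LYP-D3(BJ)/def2-SVP in the gas phase is 25.0 kcal/mol above the minimum at the reactant end of the path, with C6-C3 at 1.93 Å (bond order 0.74), N1-C7 at 2.27 Å (0.16).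

Do the two bonds change one after the other? For the breaking bond, N1-C7 reaches half of its change at 47% of the stretch of the path in which the bonds change, and for the forming bond, C6-C3 reaches half of its change at 55% of that stretch. As for the sequence, the blind forecast that N1-C7 would change before C6-C3 along the path has the numbers leaning in its favour: they put N1-C7 ahead, though not by enough on every measure for a firm call.

How high is the climb? The computed path has a barrier of 34.5 kcal/mol in electronic energy above the minimum at the reactant end of the path at B3LYP-D3(BJ)/def2-SVP in the gas phase. A single-point energy on the same geometries yields a barrier of 38.8 kcal/mol in electronic energy above the minimum at the reactant end of the path at ωB97M-V/def2-TZVP//B3LYP-D3(BJ)/def2-SVP in the gas phase. Regarding the height, the blind forecast of 25.0 kcal/mol for the barrier in electronic energy above the minimum at the reactant end of the path at B3LYP-D3(BJ)/def2-SVP in the gas phase came out 9.5 kcal/mol too low.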